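`C[C:10]1=[CH:8][CH:11]=[C:13](C2OCCO2)[CH2:6][CH2:5]1.[CH:7]#[CH:4]`

Groups, as drawn: the methylene carbon C6 has C13 as its ring neighbour, and C13 carries a dioxolane ring through that ring's acetal carbon; the methylene carbon C5 has C10 as its ring neighbour, and C10 carries a methyl group. The reaction: `C[C:10]1=[CH:8][CH:11]=[C:13](C2OCCO2)[CH2:6][CH2:5]1.[CH:7]#[CH:4]>>C[c:10]1[cH:8][cH:11][c:13](C2OCCO2)[cH:6][cH:5]1.[CH2:7]=[CH2:4]`.

As drawn, from left to right, this step is a transfer of two hydrogens from a cyclohexadiene to an alkyne, drawn as one step.

The six-membered carbon ring of `C[C:10]1=[CH:8][CH:11]=[C:13](C2OCCO2)[CH2:6][CH2:5]1` has the double bonds C10-C8 and C11-C13, linked by the single bond C8-C11, and C6 and C5 complete it, joined to each other by the single bond C6-C5. H6 is one of the two hydrogens on C6, and H5 is one of the two on C5. In `[CH:7]#[CH:4]`, acetylene, the triple bond C7-C4 joins two carbons with one hydrogen each. C6-H6 breaks and H6-C7 forms; C5-H5 breaks and H5-C4 forms. What is new in `C[c:10]1[cH:8][cH:11][c:13](C2OCCO2)[cH:6][cH:5]1` is the benzene ring, where C6 and C5 each bear one hydrogen. What is new in `[CH2:7]=[CH2:4]`, ethylene, is the double bond C7-C4, with the former H6 on C7 and the former H5 on C4, each beside the hydrogen that carbon already had.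

In the steps of this class two molecules meet at the saddle point; either barrier is a height above the separated molecules; energies, harmonic frequencies and geometries are from B3LYP-D3(BJ)/def2-SVP, each gas ideal, 1 atm, 298.15 K. To the electronic barrier are added the changes in zero-point energy and thermal enthalpy and the entropy term, which is minus the temperature times the change in entropy. On this step a correction of +7.2 kcal/mol links the electronic barrier, 21.7 kcal/mol, to the barrier in free energy, 28.9 kcal/mol. Taken alone the entropy term amounts to +10.7 kcal/mol; joining two freely moving molecules into one unit at the saddle point trades translation and rotation for vibration. 46 steps of the class are counted: their median correction is +7.6 kcal/mol, and four of five run from +7.1 kcal/mol to +9.1 kcal/mol; this step's correction lies inside that range. The electronic barrier of a further step, raised by 7.6 kcal/mol, estimates the barrier in free energy; the margin, 1.5 kcal/mol, was enough for at least four in five counted steps. For this step the sum is 29.3 kcal/mol, the computed barrier 28.9 kcal/mol: a gap of 0.4 kcal/mol, inside the margin. B3LYP-D3(BJ)/def2-SVP puts this step's electronic barrier too low: on the same geometries ωB97M-V/def2-TZVP gives 32.7 kcal/mol.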